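`Brc1ccc([C:9](/[CH:5]=[CH:1]\[CH:6]=[CH2:7])=[CH2:3])cc1`

Reading off the drawing: C9 carries a para-bromophenyl group, every other reacting atom carries hydrogen alone, and C3 and C7 are the two methylene ends of the chain: `Brc1ccc([C:9](/[CH:5]=[CH:1]\[CH:6]=[CH2:7])=[CH2:3])cc1>>Brc1ccc([C:9]2=[CH:5][CH:1]=[CH:6][CH2:7][CH2:3]2)cc1`. The step drawn here, read from left to right, is a 6 pi electrocyclic ring closure.

The reactant `[CH2:7]=[CH:6]/[CH:1]=[CH:5]\[C:9](=[CH2:3])c1ccc(Br)cc1` is an open-chain triene with an aryl branch. Its six chain carbons run C3, C9, C5, C1, C6, C7 in that order, and double and single bonds alternate along the chain. C9-C3, C1-C5 and C7-C6 are the three double bonds as drawn. C1-C5 is drawn with C9 and C6 cis across it. C5, C1 and C6 each hold one hydrogen, C3 and C7 hold two each, and C9 holds none. The bromine stands on the benzene ring, para to C9.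

One bond forms: C7-C3, joining the two methylene ends. C9-C3 drops to a single bond. C7-C6 drops to a single bond. C1-C5 drops to a single bond as well. C6-C1 rises to a double bond, and C5-C9 rises to a double bond. Every hydrogen stays on its carbon, and none of the bonds of the para-bromophenyl group changes.

The product `Brc1ccc([C:9]2=[CH:5][CH:1]=[CH:6][CH2:7][CH2:3]2)cc1` is a cyclohexadiene, with a new six-membered carbon ring. In it C3 and C7 are neighbouring methylene groups, and C9 still bears the para-bromophenyl group.

Geometries from B3LYP-D3(BJ)/def2-SVP; on them electronic energies in the gas phase, barriers from the reactant at its lowest located minimum. +1.0 kcal/mol: by so much this step's barrier moves from B3LYP-D3(BJ)/def2-SVP, 24.0 kcal/mol, to B3LYP-D3(BJ)/def2-TZVP, 25.0 kcal/mol. In its class, 171 steps computed alike, the same change comes to +0.6 kcal/mol in the median and to between +0.1 kcal/mol and +1.0 kcal/mol in eight of ten: this step lies at the upper edge of that span. In eight of ten or more of these steps the class's median, added to the barrier at B3LYP-D3(BJ)/def2-SVP, gave the barrier at B3LYP-D3(BJ)/def2-TZVP to within 0.5 kcal/mol: on a next step of the class computed alike allow for that much. On this step itself 24.0 kcal/mol with the median added gives 24.6 kcal/mol, 0.4 kcal/mol from the 25.0 kcal/mol at B3LYP-D3(BJ)/def2-TZVP: within that allowance.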